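`C[C:8](=O)[O:9]/[C:7](C)=[CH:2]\[C:4](c1ccccc1F)=[O:6]`

Let us begin with what has to happen at the bonds. O6-C8 forms and O9-C8 breaks, and those are the two bonds to keep in mind today. Here is the reaction as drawn, with the labels on it: `C[C:8](=O)[O:9]/[C:7](C)=[CH:2]\[C:4](c1ccccc1F)=[O:6]>>C[C:8](=O)[O:6]/[C:4](c1ccccc1F)=[CH:2]\[C:7](C)=[O:9]`. As drawn, from left to right, this step is a 1,5-shift of an acyl group between the two oxygens of an enol ester of a 1,3-dicarbonyl compound.

Now read the left side with me. C8 is the carbonyl carbon of an acetyl group, and in the reactant it is bonded to O9. O9 is bonded to C7, which also carries a methyl group and has a double bond to C2. C2 is joined to C4, and C4 holds the fluorinated benzene ring and the carbonyl oxygen O6. Take a pencil and trace O6, C4, C2, C7, O9: that is the chain joining the two oxygens.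

Now the right side. There the acetyl group stands on O6, so C8 has moved from one oxygen to the other. The chain between them is redrawn as well. C7-O9 rises to a double bond, C2-C7 drops to a single bond, C4-C2 rises to a double bond, and O6-C4 drops to a single bond. The methyl group stays on C7 and the ring stays on C4 in both drawings.

Two things are open for you, and we take each one where the path reaches it: the place of the transition state and the order of the two bond changes.

We need a convention for the numbers: energies are given in electronic energy at B3LYP-D3(BJ)/def2-SVP in the gas phase, unless something else is named, and a barrier is counted from the minimum at the reactant end of the path. The bond orders are of Wiberg's kind, in the IAO basis.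

Look at O6 and C8, the pair that has to join, and at O9 beside them: at 25% of the stretch of the path in which the bonds change the electronic energy at B3LYP-D3(BJ)/def2-SVP in the gas phase is 5.0 kcal/mol above the minimum at the reactant end of the path, with O6-C8 at 2.15 Å (bond order 0.12), O9-C8 at 1.44 Å (0.86).

Where does the transition state lie? The transition state lies at 54% of the stretch of the path in which the bonds change. Judged by how far the bond changes have come, the transition state is central.

How high is the climb to it? The calculation gives a barrier of 12.1 kcal/mol in electronic energy above the minimum at the reactant end of the path at B3LYP-D3(BJ)/def2-SVP in the gas phase. Beside that number stands a barrier of 14.0 kcal/mol in electronic energy above the minimum at the reactant end of the path at ωB97M-V/def2-TZVP//B3LYP-D3(BJ)/def2-SVP in the gas phase.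

Do the two bonds at C8 change together, or one after the other? Along the path O9-C8 and O6-C8 change together.

Then look at O6-C8 and O9-C8 again: at 99% of the stretch of the path in which the bonds change the electronic energy at B3LYP-D3(BJ)/def2-SVP in the gas phase is 2.5 kcal/mol above the minimum at the reactant end of the path, with O6-C8 at 1.41 Å (bond order 0.90), O9-C8 at 2.37 Å (0.06).

At 99% of that stretch the path is not yet at its end: the energy there lies 2.4 kcal/mol above the minimum at the product end of the path. The step as a whole has a reaction energy in electronic energy between the minima at the two ends of the path at B3LYP-D3(BJ)/def2-SVP in the gas phase that comes to 0.1 kcal/mol.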